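`O=[C:3]=[CH:8]Cl.CC(C)[CH:5]=[C:7]=O`

Note to self on this one: C8-C7 and C3-C5 are the two bonds that have to form, and nothing is cut outright. C8-C3 drops to a single bond and C5-C7 drops to a single bond. The step drawn here, read from left to right, is a [2+2] cycloaddition of two ketenes to a cyclobutane-1,3-dione.

The partners are both ketenes: `O=[C:3]=[CH:8]Cl`, with the chlorine on C8, and `CC(C)[CH:5]=[C:7]=O`, with the isopropyl group on C5. Each brings one carbonyl carbon, C3 and C7 respectively. In `CC(C)[C@H:5]1[C:3](=O)[C@H:8](Cl)[C:7]1=O` those two stand opposite each other in a four-membered ring, each bonded to both C5 and C8. C3 and C7 keep their oxygens, the chlorine stays on C8 and the isopropyl group stays on C5.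

The saddle point and the minima on both sides were optimised at B3LYP-D3(BJ)/def2-SVP, and those geometries stay as they are for everything below; each other level is a single point on them. What I want from these notes: how far does the barrier of this one saddle point move from level to level, and in which direction each time? How high is it at each level? And what does the reaction energy come to at each? Bookkeeping: what follows is electronic energy at B3LYP-D3(BJ)/def2-SVP in the gas phase wherever nothing else is named, with each barrier counted from the separated molecules.

Shifts go down before barriers. For the opening case, going from B3LYP-D3(BJ)/def2-SVP to B3LYP/6-31G(d)//B3LYP-D3(BJ)/def2-SVP, in electronic energy in the gas phase, raises the barrier, counted from the separated molecules, by 4.5 kcal/mol. Next, going from B3LYP-D3(BJ)/def2-SVP to M06-2X/6-31G(d)//B3LYP-D3(BJ)/def2-SVP, in electronic energy in the gas phase, raises the barrier, counted from the separated molecules, by 3.7 kcal/mol. Then the third case: going from B3LYP-D3(BJ)/def2-SVP to PBE0-D3(BJ)/def2-TZVP//B3LYP-D3(BJ)/def2-SVP, in electronic energy in the gas phase, moves the barrier, counted from the separated molecules, by 0.5 kcal/mol, which counts as about the same.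

Now the barriers themselves, in the same order, with the geometry's own level at the head. With the saddle point and the minima on both sides kept as optimised at B3LYP-D3(BJ)/def2-SVP, the barrier in electronic energy above the separated molecules in the gas phase comes to 17.3 kcal/mol at B3LYP-D3(BJ)/def2-SVP, 21.8 kcal/mol at B3LYP/6-31G(d), 20.9 kcal/mol at M06-2X/6-31G(d) and 16.8 kcal/mol at PBE0-D3(BJ)/def2-TZVP.

Finally the other end of the step, the ring against the two ketenes, in that order again. The drawn step has a reaction energy in electronic energy between the separate, relaxed molecules of the two sides at B3LYP-D3(BJ)/def2-SVP in the gas phase that comes to -33.2 kcal/mol. Then comes a reaction energy in electronic energy between the separate, relaxed molecules of the two sides at B3LYP/6-31G(d)//B3LYP-D3(BJ)/def2-SVP in the gas phase that comes to -29.6 kcal/mol. Beside that stands a reaction energy in electronic energy between the separate, relaxed molecules of the two sides at M06-2X/6-31G(d)//B3LYP-D3(BJ)/def2-SVP in the gas phase that comes to -36.9 kcal/mol. The closing entry is a reaction energy in electronic energy between the separate, relaxed molecules of the two sides at PBE0-D3(BJ)/def2-TZVP//B3LYP-D3(BJ)/def2-SVP in the gas phase that comes to -34.6 kcal/mol.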